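Acetic acid bears a methyl group and a hydroxyl group on its carbonyl carbon, and its ring partner bears two hydroxyl groups on one ring carbon: `C[C:6](O)=[O:7].O[C:3]1([OH:8])N[CH2:5]1>>C[C:6](O)([OH:7])[CH2:5]N[C:3](O)=[O:8]`. The bonds that change in this step: a carbon-carbon bond forms, a hydrogen-oxygen bond forms, a carbon-carbon bond breaks, a hydrogen-oxygen bond breaks, a carbon-oxygen single bond becomes a double bond and a carbon-oxygen double bond becomes a single bond; the members of its class, steps that start from two molecules, drawn from a public data set and recomputed here, share this pattern. Membership goes by the changing bonds and by which of them share an atom, not by what else the molecules bear; the largest member has 10 non-hydrogen atoms.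

C6 of the acid also holds the double-bonded O7. The ring has three atoms: C3, the methylene carbon C5 and a nitrogen bearing one hydrogen. O8 with its hydrogen H8 is one of the two hydroxyl groups on C3. C5-C3 breaks, which opens the ring between its two carbons, and C6-C5 forms. H8 passes from one oxygen to the other: O8-H8 breaks and O7-H8 forms. C3-O8 rises to a double bond, and C6-O7 drops to a single bond. At the saddle point the reacting atoms form a ring of six atoms: C6, C5, C3, O8, H8 and O7. The product is an open chain. C6 now carries two hydroxyl groups beside its methyl group and is tied through C5 to the nitrogen, and that nitrogen sits on C3, which now bears the double-bonded O8 beside its remaining hydroxyl group.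

Geometries from B3LYP-D3(BJ)/def2-SVP; on them electronic energies in the gas phase, barriers from the separated molecules. From B3LYP/def2-SVP to B3LYP-D3(BJ)/def2-SVP this step's barrier goes from 29.5 kcal/mol to 23.0 kcal/mol: by -6.5 kcal/mol. That move has a median of -6.4 kcal/mol in its class (119 steps computed alike) and runs from -8.1 kcal/mol to -5.0 kcal/mol in eight of ten: this step lies inside that span. For a next step computed alike expect the barrier at B3LYP-D3(BJ)/def2-SVP within 1.7 kcal/mol of its barrier at B3LYP/def2-SVP plus the class's median: it held in eight of ten or more of these steps. Left as it stands, this step's 29.5 kcal/mol at B3LYP/def2-SVP lies 6.5 kcal/mol from its barrier at B3LYP-D3(BJ)/def2-SVP; the sum with the median, 23.1 kcal/mol, is 0.1 kcal/mol off, within the allowance. This step belongs to the 119 steps counted.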